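When this ring is built from an unsymmetrical alkyne, which alkyne carbon ends up bonded to the carbon carrying the acetyl group? As a synthetic chemist, I start with what can be read off the drawings. One partner is `C/[N+:7]([CH2-:3])=[CH:5]\[C:8](C)=O`. Here N7 carries a methyl group, a single bond to the methylene end C3, and a double bond to C5. C3 has the formal negative charge and N7 the formal positive charge, and C5 holds the acetyl group through C8. The other partner is `CC[C:2]#[C:9]C`, where C2 bears the ethyl group and C9 bears the methyl group. An ethyl group against a methyl group is all that tells the two alkyne ends apart.

C3 and C5 must each bond to one alkyne carbon, and there are two ways to pair them. Path 1 is drawn as `C/[N+:7]([CH2-:3])=[CH:5]\[C:8](C)=O.CC[C:2]#[C:9]C>>CC[C:2]1=[C:9](C)[C@@H:5]([C:8](C)=O)[N:7](C)[CH2:3]1`. Here C5-C9 forms and C3-C2 forms, giving `CCC1=C(C)[C@@H](C(C)=O)N(C)C1`. Path 2 is drawn as `C/[N+:7]([CH2-:3])=[CH:5]\[C:8](C)=O.CC[C:2]#[C:9]C>>CC[C:2]1=[C:9](C)[CH2:3][N:7](C)[C@@H:5]1[C:8](C)=O`. Here C5-C2 forms and C3-C9 forms, giving `CC[C:2]1=[C:9](C)[CH2:3][N:7](C)[C@@H:5]1[C:8](C)=O`. Each product is a five-membered ring holding one nitrogen and one carbon-carbon double bond. The two products are isomers. In the product of path 1, the acetyl-bearing ring carbon sits next to the ring carbon with the methyl group. In the product of path 2, it sits next to the ring carbon with the ethyl group. On either path, the triple bond between C2 and C9 becomes a double bond, and N7 ends up neutral with three single bonds.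

I want to follow two things along each path, distance and bond order, and the bond orders are of Wiberg's kind, in the IAO basis, at B3LYP-D3(BJ)/def2-SVP. How far apart are the reacting carbons at each transition state? How far have the new bonds come? How high is each barrier, counted from the same separated pair? And do the two products differ in energy?

Take path 1 to its saddle point. The optimised structure has 2.55 Å for C5-C9 and 2.23 Å for C3-C2 at the transition state of path 1. On the bond-order count, C5-C9 has covered 20% of the way to its product bond order, and C3-C2 has covered 30% of the way to its product bond order. The carbonyl group on C5 is s-cis in this transition state.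

Now for the other pairing, where C5 meets C2 and C3 meets C9. The computed saddle point of path 2 has 2.53 Å for C5-C2 and 2.25 Å for C3-C9 at the transition state of path 2. Here C5-C2 has covered 21% of the way to its product bond order, and C3-C9 has covered 30% of the way to its product bond order. The carbonyl group on C5 is s-cis in this transition state too.

Next comes the height of the two passes. Unless something else is named, an energy here is an electronic energy at ωB97M-V/def2-TZVP on geometries from B3LYP-D3(BJ)/def2-SVP in the gas phase and a barrier is counted from the separated molecules. For the two pairings, the barrier in electronic energy above the separated molecules at ωB97M-V/def2-TZVP//B3LYP-D3(BJ)/def2-SVP in the gas phase on path 1, 7.5 kcal/mol, and that on path 2, 7.5 kcal/mol, are about the same. Set as a gap, the barrier in electronic energy above the separated molecules at ωB97M-V/def2-TZVP//B3LYP-D3(BJ)/def2-SVP in the gas phase of path 2 and that of path 1 lie 0.0 kcal/mol apart, which counts as about the same. On the choice between the two, path 1 and path 2 lie too close to name a winner.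

Where along the reaction do the two saddle points stand? In the calculation, the transition state is early in both paths. Which new bond is the shorter at each one? On the first pairing, C3-C2 at the transition state of path 1, 2.23 Å, is shorter than C5-C9, 2.55 Å. On the second pairing, C3-C9 at the transition state of path 2, 2.25 Å, is shorter than C5-C2, 2.53 Å.

And what about the two rings at the end of the paths? Here the reaction energy in electronic energy between the separate, relaxed molecules of the two sides at ωB97M-V/def2-TZVP//B3LYP-D3(BJ)/def2-SVP in the gas phase on path 1, -73.7 kcal/mol, and that on path 2, -74.2 kcal/mol, are about the same.

One last look goes to the method behind the geometries, where the barrier in electronic energy above the separated molecules at B3LYP-D3(BJ)/def2-SVP in the gas phase on path 1, 4.1 kcal/mol, and that on path 2, 4.3 kcal/mol, are about the same.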